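Student: How high is the barrier when the pentadiene adds to the N-methyl imide, and what does the transition state look like?

Tutor: Let me begin with what a forecaster thought on seeing nothing but the drawn structures. The forecaster reasoned that the two carbonyl groups next to the reacting double bond of the imide would pull electron density out of it. It reasoned that the methyl group on the diene end would push density the other way, so that the electronic match should be good. It also expected the attraction between the imide ring and the diene in the endo arrangement to help. From that it guessed a barrier for the addition.

On the geometry, the forecaster argued that the two new bonds should be unequal. The unsubstituted end of the diene was expected to approach its partner carbon closely. The methyl-bearing end was expected to stay further out, since the forecaster thought the methyl group would get in the way and would also steady positive character on that carbon. Finally, the forecaster reasoned that two sigma bonds bought with two pi bonds should release much energy, so that the transition state should still look like the starting materials.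

Now the structures themselves. Written with labels, the reaction is `C/[CH:9]=[CH:3]/[CH:4]=[CH2:1].CN1C(=O)[CH:8]=[CH:5]C1=O>>CN1C(=O)[C@H:8]2[CH2:1][CH:4]=[CH:3][C@@H:9](C)[C@H:5]2C1=O`. To fix the names, partner A is `[CH2:1]=[CH:4]/[CH:3]=[CH:9]/C`, which bears C1, C3, C4 and C9, and partner B is `CN1C(=O)[CH:8]=[CH:5]C1=O`, which bears C5 and C8. Reading the drawing, C1-C8 forms and C9-C5 forms, which closes a new six-membered carbon ring fused to the five-membered imide ring. Within the diene, C1-C4 drops to a single bond and C3-C9 drops to a single bond, while C4-C3 rises to a double bond. In the imide, C8-C5 drops to a single bond. The methyl group stands on C9, and C1 is a methylene end. At the saddle point the reacting atoms form a ring of six atoms, in the endo shape, and the path has a single stage.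

Take the geometry of that saddle point next, one bond at a time. The optimised structure has C1-C8 measuring 2.21 Å at the transition state. The forecast of 2.22 Å for C1-C8 came out 0.01 Å too long, which counts as a hit. At the methyl-bearing end, the same structure shows C9-C5 measuring 2.34 Å. For this second distance, the forecast of 2.36 Å for C9-C5 came out 0.02 Å too long, which counts as a hit. For scale, the finished ring has C1-C8 measuring 1.55 Å at the product end of the path and C9-C5 measuring 1.56 Å.

How far have the bonds come at that point? A word on terms: by bond order is meant the Wiberg bond order in the IAO basis, by charge the IAO charge, at B3LYP-D3(BJ)/def2-SVP. In the calculation, C1-C8 stands at 35% of its change in bond order at the transition state, and C9-C5 stands at 29% of its change in bond order. The old double bonds can be asked the same thing: the diene shows a bond order of 1.49 for C1-C4 and a bond order of 1.49 for C3-C9, and between them stands a bond order of 1.38 for C4-C3. As a summary of the new bonds, the two forming bonds have made 32% of their change in bond order on average. On where the saddle point lies along the path, the blind forecast that the transition state would be early holds: the transition state is early.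

You also asked about the height. Here a convention is needed: barriers are counted from the separated molecules; unless something else is named they are given in electronic energy, in the gas phase, at B3LYP-D3(BJ)/def2-TZVP//B3LYP-D3(BJ)/def2-SVP. The whole addition has a reaction energy in electronic energy between the separate, relaxed molecules of the two sides at B3LYP-D3(BJ)/def2-TZVP//B3LYP-D3(BJ)/def2-SVP in the gas phase that comes to -38.7 kcal/mol. The price of reaching the saddle point can be split between the molecules: the 18.4 kcal/mol of electronic energy to distort partner A, the 8.2 kcal/mol of electronic energy to distort partner B and the electronic interaction energy of -22.6 kcal/mol between them add up to the barrier of 4.0 kcal/mol in electronic energy above the separated molecules at B3LYP-D3(BJ)/def2-SVP in the gas phase. With the bigger basis set on the same geometries, the climb comes out as a barrier of 8.3 kcal/mol in electronic energy above the separated molecules at B3LYP-D3(BJ)/def2-TZVP//B3LYP-D3(BJ)/def2-SVP in the gas phase. The blind forecast of 12.0 kcal/mol for the barrier in electronic energy above the separated molecules at B3LYP-D3(BJ)/def2-TZVP//B3LYP-D3(BJ)/def2-SVP in the gas phase came out 3.7 kcal/mol too high. On the same geometries the more reliable ωB97M-V/def2-TZVP gives this step a barrier of 10.8 kcal/mol and a reaction energy of -48.4 kcal/mol.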